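Take the ring of atoms in which the bonds change, and read it off the reaction as drawn: `CS/[CH:1]=[CH:7]/[CH:4]=[CH2:6].C[C:3](C=O)=[CH2:5]>>CS[C@@H:1]1[CH:7]=[CH:4][CH2:6][CH2:5][C@@:3]1(C)C=O`. As drawn, from left to right, this step is a Diels-Alder reaction. Which atoms belong to that ring? From the diene `[CH2:6]=[CH:4]/[CH:7]=[CH:1]/SC` come C1, C7, C4 and C6, and from the dienophile `[CH2:5]=[C:3](C)C=O` come C3 and C5. At the saddle point these reacting atoms form a ring of six atoms.

What has to change in it? Two bonds form, C6-C5 and C1-C3. C5-C3 drops to a single bond, C7-C1 and C6-C4 drop to single bonds, and C4-C7 rises to a double bond. Now look at the substituents. C1 carries the methylthio group, C3 carries a methyl group and the formyl group, and C6 and C5 are methylene ends. In the product, C1 and C3 are neighbours in a six-membered ring, each still holding its groups.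

The calculation locates an exo saddle point, with the formyl group s-cis to the reacting C5-C3 double bond. That geometry and the minima on both sides were optimised at B3LYP-D3(BJ)/def2-SVP, and each other level you will meet is a single point on those geometries. Two questions are open. How high is the barrier to this step? And how far does that number differ from one level to another?

The setting, unless another is named: electronic energy, B3LYP-D3(BJ)/def2-SVP, the gas phase, with a barrier measured from the separated molecules. The calculation gives a 7.7 kcal/mol barrier above the separated molecules, in electronic energy at B3LYP-D3(BJ)/def2-SVP in the gas phase. What about the two ends of the step? Here you have a reaction energy that comes to -39.4 kcal/mol between the separate, relaxed molecules of the two sides, in electronic energy at B3LYP-D3(BJ)/def2-SVP in the gas phase.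

Now keep the geometries and go through the other levels, one name after another. What does PBE0-D3(BJ)/def2-TZVP give you? You get a 9.5 kcal/mol barrier above the separated molecules, in electronic energy at PBE0-D3(BJ)/def2-TZVP//B3LYP-D3(BJ)/def2-SVP in the gas phase. In electronic energy in the gas phase, the change from B3LYP-D3(BJ)/def2-SVP to PBE0-D3(BJ)/def2-TZVP//B3LYP-D3(BJ)/def2-SVP raises the barrier, counted from the separated molecules, by 1.8 kcal/mol. For the two ends of the step you now have a reaction energy that comes to -41.6 kcal/mol between the separate, relaxed molecules of the two sides, in electronic energy at PBE0-D3(BJ)/def2-TZVP//B3LYP-D3(BJ)/def2-SVP in the gas phase.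

And the last name, ωB97X-D/def2-TZVP? Your barrier now reads as a 16.2 kcal/mol barrier above the separated molecules, in electronic energy at ωB97X-D/def2-TZVP//B3LYP-D3(BJ)/def2-SVP in the gas phase. The two ends of the step come with a reaction energy that comes to -38.6 kcal/mol between the separate, relaxed molecules of the two sides, in electronic energy at ωB97X-D/def2-TZVP//B3LYP-D3(BJ)/def2-SVP in the gas phase. In electronic energy in the gas phase, the change from B3LYP-D3(BJ)/def2-SVP to ωB97X-D/def2-TZVP//B3LYP-D3(BJ)/def2-SVP raises the barrier, counted from the separated molecules, by 8.5 kcal/mol.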